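Begin at a single bond between two aromatic rings, the bond you are going to watch turn. Keep the labels in view as you read. In `c1cc2c(c[c:8](/[N:2]=C/c3c(O)c(ccc3)O)[c:6]([n:7]2)-[c:5]2[cH:1]ccc[c:9]2[F:4])cc1`, molecule A, that bond is C6-C5. On one side it holds a quinoline, a six-membered ring with a nitrogen fused to a benzene ring, and C6 sits in the nitrogen-bearing ring, bonded to N7. On the other side it holds a benzene ring with one fluorine. From C8 an imine chain leads out through N2 to a third aromatic ring, a benzene ring with two hydroxy groups on neighbouring carbons.

In `[c:16]1(cn[c:17]([n:14]1-[c:13]1[cH:10]cc(F)c[c:11]1F)SCc1c(cccc1F)F)[N:12](C)c1cc(c(OC)cc1)OC`, molecule B, the bond is N14-C13. Here N14 belongs to a five-membered imidazole ring, and C13 to a benzene ring with two fluorines. C16 of the imidazole carries N12, which holds a methyl group and a benzene ring with two methoxy groups. C17 carries a sulfur, and from that sulfur a methylene leads to a further benzene ring with two fluorines.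

What is alike? Each shows a turn about the bond that joins two aromatic rings, through the flat form. Both axes also end in a fluorinated benzene ring. And what differs at the moving part? Molecule A turns on a carbon-carbon bond between two six-membered rings, whereas molecule B turns on a nitrogen-carbon bond with a five-membered ring on one side. Geometries and energies are those of a neural network potential, OrbMol v2.

Take molecule A first. What stands beside its axis? Next to the axis of molecule A, C9 bears a fluorine, C1 bears a hydrogen, C8 bears a nitrogen substituent and N7 is bare. How do the rings pass each other? At the transition state C8 of molecule A faces C1 and N7 faces C9. At the saddle point the twist of one ring against the other of molecule A comes to 2°; it is about 60° before the turn and about 70° after the turn. At the transition state the torsion angle C8-C6-C5-C9 of molecule A comes to -177°. Which contacts come up along the way? At the transition state, where C8 of molecule A meets C1, N2···H1 is down to 2.10 Å. At the transition state, where N7 of molecule A meets C9, N7···F4 is down to 2.56 Å. And the axis itself? At the transition state C6-C5 of molecule A comes to 1.50 Å; it is 1.49 Å before the turn and 1.49 Å after the turn. The angle C6-C5-C9 of molecule A moves from 121° through 122° at the saddle to 121°.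

Now the energy. The zero is the starting minimum, with gas-phase electronic energy. You climb an 8.0 kcal/mol barrier for molecule A. One starting conformer of each molecule was followed. Where do you land? The end of molecule A lies at 0.0 kcal/mol against the start, which counts as level.

Cross over to molecule B. Which atoms flank this axis? Next to the axis of molecule B, C16 bears a nitrogen substituent, C17 bears a sulfur substituent, C11 bears a fluorine and C10 bears a hydrogen. Which of them meet in the turn? Going through the plane brings C16 of molecule B past C10 and C17 past C11. Before the turn the twist of one ring against the other of molecule B is about 65°, at the transition state 5°, after the turn about 55°. Where C16 of molecule B passes C10, N12···H10 closes to 2.03 Å in the transition structure. Does anything else stir? A turn about N12-C16 of molecule B comes with the motion. This turn costs you a 24.3 kcal/mol barrier for molecule B. What stands behind these energies? The potential imitates ωB97M-V with def2-TZVPD. And where does this turn end? Counted from the start, the final form of molecule B is 1.7 kcal/mol higher. Each molecule has one located transition state here, and others may exist.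

Now set the two summits side by side. Molecule A passes over a barrier 16.3 kcal/mol lower than that of molecule B. Glance back at both drawings, at the hydroxy groups of molecule A and at the methoxy groups and the sulfur-linked ring of molecule B. These molecules differ in more than the groups beside the axis.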